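In `C[C:3]1=[N+:1]([O-:6])CCC1`, C3 carries a methyl group and belongs to a five-membered ring that also holds N1, and N1 bears the oxygen O6. In `C/[CH:4]=[CH:5]\C(F)(F)F`, C4 carries a methyl group and C5 a trifluoromethyl group. The reaction as drawn is `C[C:3]1=[N+:1]([O-:6])CCC1.C/[CH:4]=[CH:5]\C(F)(F)F>>C[C@@:3]12CCC[N:1]1[O:6][C@@H:4](C)[C@H:5]2C(F)(F)F`. The step drawn here, read from left to right, is a 1,3-dipolar cycloaddition of a nitrone to an alkene. The labels pair C3 with C5 and O6 with C4, so two new bonds form, C3-C5 and O6-C4. The ring carbon with its methyl group becomes bonded to the carbon bearing the trifluoromethyl group, and the oxygen becomes bonded to the alkene carbon bearing the methyl group. The transition state has the exo shape, with the methyl group on the alkene as the reference group. One saddle point lies between these structures. How high is it, and what happens to that height as the kind of energy is changed?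

Every energy needs a convention: unless something else is named, barriers are counted from the separated molecules and given in electronic energy, in the gas phase, at ωB97M-V/def2-TZVP//B3LYP-D3(BJ)/def2-SVP. For this step the calculation gives an 11.4 kcal/mol barrier above the separated molecules, in electronic energy at ωB97M-V/def2-TZVP//B3LYP-D3(BJ)/def2-SVP in the gas phase. The first correction concerns vibration. Zero-point energy is the vibrational energy that a molecule retains even in its lowest vibrational state. With this term in place, the step has a 13.2 kcal/mol barrier above the separated molecules, in electronic energy with zero-point energy at ωB97M-V/def2-TZVP//B3LYP-D3(BJ)/def2-SVP in the gas phase. Going from electronic energy to electronic energy with zero-point energy at B3LYP-D3(BJ)/def2-SVP in the gas phase raises the barrier, counted from the separated molecules, by 1.8 kcal/mol. Enthalpy is the next kind of energy, and it brings a 12.4 kcal/mol barrier above the separated molecules, in enthalpy at ωB97M-V/def2-TZVP//B3LYP-D3(BJ)/def2-SVP in the gas phase. Going from electronic energy to enthalpy at B3LYP-D3(BJ)/def2-SVP in the gas phase moves the barrier, counted from the separated molecules, by 1.0 kcal/mol: the two values count as about the same.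

What does free energy make of the same saddle point? The calculation reports a 27.6 kcal/mol barrier above the separated molecules, in free energy (harmonic, 1 atm) at ωB97M-V/def2-TZVP//B3LYP-D3(BJ)/def2-SVP in the gas phase. Going from electronic energy to free energy (harmonic, 1 atm) at B3LYP-D3(BJ)/def2-SVP in the gas phase raises the barrier, counted from the separated molecules, by 16.2 kcal/mol. Two further choices belong to free energy: the treatment of low modes and the standard state. A different treatment of the low modes leads to a 27.8 kcal/mol barrier above the separated molecules, in free energy (low modes after Grimme, 1 atm) at ωB97M-V/def2-TZVP//B3LYP-D3(BJ)/def2-SVP in the gas phase. A different standard state leads to a 25.7 kcal/mol barrier above the separated molecules, in free energy (harmonic, 1 M) at ωB97M-V/def2-TZVP//B3LYP-D3(BJ)/def2-SVP in the gas phase. Both choices applied at once lead to a 25.9 kcal/mol barrier above the separated molecules, in free energy (low modes after Grimme, 1 M) at ωB97M-V/def2-TZVP//B3LYP-D3(BJ)/def2-SVP in the gas phase.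

Each of these values belongs to one and the same saddle point. Where does the step lead? The path has a reaction energy of -13.9 kcal/mol between the minima at the two ends of the path, in electronic energy at B3LYP-D3(BJ)/def2-SVP in the gas phase. The same path has a reaction energy of -21.5 kcal/mol between the minima at the two ends of the path, in electronic energy at ωB97M-V/def2-TZVP//B3LYP-D3(BJ)/def2-SVP in the gas phase.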